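`Fc1ccc([C:1]#[N+:4][O-:6])cc1.FC(F)(F)[C:7]#[CH:5]>>Fc1ccc(-[c:1]2[n:4][o:6][c:7](C(F)(F)F)[cH:5]2)cc1`

`Fc1ccc([C:1]#[N+:4][O-:6])cc1.CS[C:7]#[CH:5]>>CS[c:7]1[o:6][n:4][c:1](-c2ccc(F)cc2)[cH:5]1`

Read from left to right, both reactions drawn here are of one class: each is a 1,3-dipolar cycloaddition of a nitrile oxide to an alkyne.

The single change between the two structures is the group on C7: the trifluoromethyl member carries a trifluoromethyl group there, bound through its carbon, and the methylthio member carries a methylthio group, bound through its sulfur. In each member the alkyne is terminal, with C5 bearing a hydrogen and C7 bearing the varied group across the C5-C7 triple bond. The partner of the alkyne is the same molecule in both members: a nitrile oxide, the chain C1, N4, O6, with C1-N4 drawn as a triple bond, a formal positive charge on N4 and a formal negative charge on O6. C1 carries a phenyl ring with a fluorine atom at the para position. In both members two bonds form, C1-C5 and O6-C7, and the drawings mark no bond as breaking. C1-N4 and C5-C7 remain as bonds of the new ring, no longer drawn triple. The varied group sits directly on a reacting atom, C7, which gains the new bond to O6; it is attached to neither C1 nor C5. Each product is an isoxazole, a ring of five atoms in the sequence C1, N4, O6, C7, C5. There C1 bears the fluorophenyl ring, C5 its hydrogen, and C7 the trifluoromethyl group in one product and the methylthio group in the other.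

A gap is called only where it is larger than 1.0 kcal/mol; all barriers here are electronic energies from one level, B3LYP-D3(BJ)/def2-SVP; each structure is the one optimised in the gas phase, with the solvent model added by a single-point calculation; both members' barriers are counted from the separated molecules.

In the gas phase the barrier is 9.0 kcal/mol for the trifluoromethyl member and 8.6 kcal/mol for the methylthio member; the gap, 0.4 kcal/mol, is too close to call.

The trifluoromethyl member comes to a barrier of 9.6 kcal/mol in a conductor-like polarizable continuum model of acetonitrile, the methylthio member to one of 11.2 kcal/mol; between the two lies a gap of 1.6 kcal/mol, the trifluoromethyl member being the lower.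

From the gas phase to the conductor-like model of acetonitrile the trifluoromethyl member's barrier moves by +0.6 kcal/mol and the methylthio member's by +2.6 kcal/mol; taken as the methylthio member's barrier less the trifluoromethyl member's, the gap is -0.4 kcal/mol in the gas phase and +1.6 kcal/mol in the conductor-like model of acetonitrile, a move of 2.0 kcal/mol.

Across 182 counted pairs of 139 reactions in this class, by size, the median move is 2.0 kcal/mol for a barrier and 0.3 kcal/mol for a gap, and eight gaps of ten move by 0.9 kcal/mol or less; of the 99 pairs whose gap is called in the gas phase, the order in the conductor-like model of acetonitrile is the same in 86, the reverse in none and too close to call in 13; this pair is among those counted.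

Where a further pair of the class comes in, the gap in the gas phase carries over to the conductor-like model of acetonitrile as it is, within 0.9 kcal/mol in eight cases of ten; the barriers themselves move at least twice as far: 2.0 kcal/mol in the median against 0.3 kcal/mol; none of these numbers says how accurate the continuum model is.

For this pair the gap's move is 2.0 kcal/mol: beyond the 0.9 kcal/mol that covers eight cases of ten; in the gas phase the two are too close to call; in the conductor-like model of acetonitrile the trifluoromethyl member has the lower barrier.

How often such an estimate holds was counted on some computed cases of the class; for further cases it may hold less often.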